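On first seeing the two structures, the forecaster thought of an ene-type hydrogen shift joined to carbon-carbon bond making. We can put the molecules on the board before we go on with that reasoning. Partner A is `C[C-:8]=[N+:7]=[C:2](C)C`, which bears C2, N7 and C8, and partner B is `[H]/N=[CH:3]/C`, which bears C3 and H3. As drawn, C8 carries the formal negative charge, N7 the formal positive one, and C2 bears two methyl groups. C3 is the imine carbon with one methyl group and the hydrogen H3. In the product C2 is bonded to C3, and the former H3 stands on C8.

Now the reasoning. The forecaster pictured the hydrogen being handed over across a bent carbon-hydrogen-carbon arrangement, and it thought that this geometry should cost something. The forecaster judged the charged partner to be a high-energy and strongly nucleophilic species. It reasoned that the net change quenches the charge separation, so the reaction should release a good deal of energy. The forecaster assumed that the imine carbon would be only a middling electrophile and that its hydrogen would be reluctant to leave, so it expected the hydrogen transfer to be the demanding part. Weighing cost against reactivity, the forecaster concluded that the barrier should be neither small nor prohibitive. For the hydrogen shift itself the forecaster expected a roughly even hand-over, with the old bond to H3 stretched and the new one expected to be a little longer than that. From this evenness it inferred that the transition state would be central.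

We turn to the optimised saddle point and start with the geometry around H3. On the side where the hydrogen arrives, the calculation finds C8-H3 measuring 1.58 Å at the transition state, against C8-H3 measuring 1.11 Å at the product end of the path. On this distance, the blind forecast of 1.42 Å for C8-H3 at the transition state is 0.16 Å shorter than the calculated value. On the side that the hydrogen leaves, we start from C3-H3 measuring 1.11 Å at the reactant end of the path, and the saddle point has C3-H3 measuring 1.25 Å at the transition state. The forecast of 1.35 Å for C3-H3 is 0.10 Å longer than the calculated value and counts as a hit. The carbon-carbon contact completes the geometry, with C2-C3 measuring 2.17 Å and C2-C3 measuring 1.55 Å at the product end of the path.

What moves along the reaction coordinate? The structure carries a single imaginary frequency of 815i cm-1. Within that mode, C8-H3 makes up 50% of the stretching of the three forming and breaking bonds in the imaginary mode, C3-H3 makes up 42% of the stretching of the three forming and breaking bonds in the imaginary mode, and C2-C3 makes up 7% of the stretching of the three forming and breaking bonds in the imaginary mode.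

Next we ask which way the electrons go between the two molecules. For the frontier orbitals, the gap from the HOMO of partner A to the LUMO of partner B at B3LYP-D3(BJ)/def2-SVP, 4.9 eV, is smaller than the gap from the HOMO of partner B to the LUMO of partner A at B3LYP-D3(BJ)/def2-SVP, 7.3 eV. Before we write any charge or bond order on the board, a word on definitions: by bond order is meant the Wiberg bond order in the IAO basis, by charge the IAO charge, at B3LYP-D3(BJ)/def2-SVP. In the computed structure, partner A has given up 0.12 e of charge at the transition state.

Now the height of the climb, and for that we need a convention: what follows is electronic energy at ωB97M-V/def2-TZVP on geometries from B3LYP-D3(BJ)/def2-SVP in the gas phase wherever nothing else is named, with each barrier counted from the separated molecules. The computed profile has a 22.7 kcal/mol barrier in electronic energy above the separated molecules at ωB97M-V/def2-TZVP//B3LYP-D3(BJ)/def2-SVP in the gas phase. Set against this number, the blind forecast of 24.0 kcal/mol for the barrier in electronic energy above the separated molecules at ωB97M-V/def2-TZVP//B3LYP-D3(BJ)/def2-SVP in the gas phase lies 1.3 kcal/mol over the calculated value and counts as a hit.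

That leaves the question of how far the bonds have come at the top. Going bond by bond, C8-H3 has made 34% of its change in bond order at the transition state, C3-H3 has made 33% of its change in bond order, and C2-C3 has made 39% of its change in bond order. For the two bonds to the hydrogen, at the transition state, C8-H3 and C3-H3 are about equally far along. Across the set, the three forming and breaking bonds have made 35% of their change in bond order on average at the transition state, and the analysis assigns a synchronicity of 0.95 at the transition state. As for where the saddle point lies between the two ends, the blind forecast that the transition state would be central does not hold: the transition state is early.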